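Before any number is trusted, it pays to see what the drawings alone settle. The first partner is `Br[C:3]#[N+:4][O-:8]`: three atoms in a row, C3, N4 and O8, with a bromine atom on C3, a formal positive charge on N4 and a formal negative charge on O8. The second partner is `C=CC(=O)[CH:5]=[CH2:1]`: a ketone whose carbonyl carbon carries a vinyl group on each side. In the vinyl group that reacts, C5 is the carbon joined to the carbonyl carbon, and C1 is the methylene end. The other vinyl group appears unchanged in the product `C=CC(=O)[C@@H:5]1[C:3](Br)=[N:4][O:8][CH2:1]1`.

What must happen to the bonds? C3-C5 forms and O8-C1 forms, so a ring closes. As drawn, the product ring has five members, namely C5, C3, N4, O8 and C1. The bromine atom stays on C3, and the acyl group stays on C5. Within the ring, C3-N4 drops to a double bond and C5-C1 drops to a single bond. At the transition state the reacting atoms form a ring of five atoms, and the ketone's carbonyl group is s-cis to the reacting C5-C1 double bond.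

The drawings leave several things open. Do the two new bonds change as a pair, or does one of them move while the other waits? Where on the path does the energy reach its top? How high is that top?

Such questions need agreed terms. On the bonding side, by bond order is meant the Wiberg bond order in the IAO basis, by charge the IAO charge. On the energy side, what follows is electronic energy at B3LYP-D3(BJ)/def2-SVP in the gas phase wherever nothing else is named, with each barrier counted from the complex of the two partners.

The place to begin is the reactant end of the path. What has to be known there is how distant the bromine-bearing carbon still is from C5, and the oxide oxygen from C1. In the calculation, 3% into the stretch of the path in which the bonds change, the electronic energy at B3LYP-D3(BJ)/def2-SVP in the gas phase stands at 5.1 kcal/mol above the complex of the two partners; C3-C5 is 2.67 Å long (bond order 0.05), O8-C1 is 2.53 Å long (0.07).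

The next thing to look at is the top of the energy profile, with the same two contacts and their bond orders set side by side. There, 34% into that stretch the energy stands at 9.6 kcal/mol; C3-C5 is 2.32 Å long (bond order 0.23), O8-C1 is 2.24 Å long (0.25).

Is that point really the saddle point? As computed, the transition state lies at 34% of the stretch of the path in which the bonds change. A sceptic then asks how this position is to be graded, and judged by how far the bond changes have come, the transition state is early.

One point says nothing about the rest of the journey. What of the two contacts over the whole stretch? For the carbon-carbon contact, C3-C5 reaches half of its change at 54% of the stretch of the path in which the bonds change. For the oxygen-carbon contact, O8-C1 reaches half of its change at 54% of that stretch. As for their order, along the path O8-C1 and C3-C5 change together.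

Does the profile hide a pause somewhere between the ends? By the computed profile, the path runs in one stage.

That leaves the height. The climb to the saddle point comes out as a 9.6 kcal/mol barrier in electronic energy above the complex of the two partners at B3LYP-D3(BJ)/def2-SVP in the gas phase. One method is one model, and a second opinion on the same geometries is worth having. The second method returns a 12.7 kcal/mol barrier in electronic energy above the complex of the two partners at ωB97M-V/def2-TZVP//B3LYP-D3(BJ)/def2-SVP in the gas phase.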